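Notes to self, for later. Start at the reactant end of the path, with the two partners and the step as drawn: `[cH:9]1[cH:2][n:6][n:11][cH:1][n:4]1.C[C:3](C)=[CH:8]C=O>>C[C:3]1(C)[C@H:1]2[N:11]=[N:6][C@H:2]([CH:9]=[N:4]2)[C@@H:8]1C=O`.

As drawn, from left to right, this step is a Diels-Alder reaction of an azine with an alkene.

Read the left side carefully. The azine is a six-membered ring of three carbons and three nitrogens, running C9, C2, N6, N11, C1, N4 and back to C9. N6 and N11 are neighbours, and C1 and C2 stand opposite each other across the ring. Each of C1, C2 and C9 carries one hydrogen. The alkene has two methyl groups on C3, while C8 carries one hydrogen and the formyl group.

Now the right side. C2 is bonded to C8 and C1 to C3: two new bonds form, and no atom leaves, as the product holds every atom of both partners. C1 and C2 are now bridgeheads joined by three bridges of two atoms each: N11 and N6, N4 and C9, C3 and C8. That makes three six-membered rings sharing those two carbons. C3 ends up with four carbon neighbours, the two methyl carbons, C1 and C8.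

Bookkeeping for the rest. C8-C3 drops to a single bond. N6-N11 rises to a double bond, and so does C9-N4. C2-N6, N11-C1, C9-C2 and C1-N4 each drop to a single bond.

What is open? How high does the path go? Where in the stretch of bond change does the transition state lie? And do C1-C3 and C2-C8 change together, or one after the other?

Conventions, so I don't have to look them up again: energies are given in electronic energy at B3LYP-D3(BJ)/def2-SVP in the gas phase, unless something else is named, and a barrier is counted from the complex of the two partners. Also, bond orders are Wiberg bond orders in the IAO basis.

The two contacts to watch all the way are the carbon-carbon pairs C2-C8 and C1-C3. Take them on the climb. At 25% of the stretch of the path in which the bonds change the electronic energy at B3LYP-D3(BJ)/def2-SVP in the gas phase is 19.3 kcal/mol above the complex of the two partners, with C2-C8 at 2.41 Å (bond order 0.13), C1-C3 at 2.41 Å (0.13).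

Next, go to the top of the path and find out where it sits. The transition state comes at 56% of the stretch of the path in which the bonds change. Judged by how far the bond changes have come, the transition state is central.

How high is that saddle point? The calculation has a barrier in electronic energy above the complex of the two partners at B3LYP-D3(BJ)/def2-SVP in the gas phase that comes to 27.4 kcal/mol. Beside it stands a barrier in electronic energy above the complex of the two partners at ωB97M-V/def2-TZVP//B3LYP-D3(BJ)/def2-SVP in the gas phase that comes to 28.2 kcal/mol.

Back to the two new bonds and the question of their order. Along the path C1-C3 and C2-C8 change together. At the saddle point itself, C1-C3 and C2-C8 are about equally far along at the transition state. Each bond also has its own midpoint to note down: C2-C8 reaches half of its change at 59% of the stretch of the path in which the bonds change, and C1-C3 reaches half of its change at 58% of that stretch.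

Now look at the same two contacts at the saddle point. At 56% of the stretch of the path in which the bonds change the electronic energy at B3LYP-D3(BJ)/def2-SVP in the gas phase is 27.4 kcal/mol above the complex of the two partners, with C2-C8 at 2.10 Å (bond order 0.43), C1-C3 at 2.08 Å (0.43). The point at 56% of that stretch is not the path's end: its energy stands 27.5 kcal/mol above the minimum at the product end of the path. Then comes a reaction energy of -0.1 kcal/mol in electronic energy between the minima at the two ends of the path at B3LYP-D3(BJ)/def2-SVP in the gas phase. For steps of this kind the more reliable ωB97M-V/def2-TZVP puts the reaction energy about 6 kcal/mol lower than B3LYP-D3(BJ)/def2-SVP does, which would make it about -6 kcal/mol for this step.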